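Same in both reactions: a four-membered ring holding one sulfur and one carbon-carbon double bond opens to a chain that ends in a carbon-sulfur double bond. Here are the two reactions as drawn, the 4-fluorophenyl member and then the bromo member: `Fc1ccc([C@H:6]2[CH:3]=[CH:9][S:4]2)cc1>>Fc1ccc(/[CH:6]=[CH:3]/[CH:9]=[S:4])cc1` and `Br[C@H:6]1[CH:3]=[CH:9][S:4]1>>Br/[CH:6]=[CH:3]/[CH:9]=[S:4]`. Reading the atoms off the drawings, S4-C6 breaks. C3-C6 rises to a double bond, S4-C9 rises to a double bond, and C9-C3 drops to a single bond. Each product has a chain of three carbons with sulfur at one end, and the varied group stays on C6, at the opposite end from S4.

What differs is the group on C6: 4-fluorophenyl in one member, bromo in the other. The group sits directly on a reacting atom, as C6 is the carbon that loses its bond to sulfur.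

Open questions for later me. How high is the barrier in each member, and how far apart are the two? Where does each step end? What charge sits on C6 at the saddle point, and what charge sits on S4, the other end of the breaking bond?

Energies now, with this convention for these notes: the setting, unless another is named: electronic energy, ωB97M-V/def2-TZVP//B3LYP-D3(BJ)/def2-SVP, the gas phase, with a barrier measured from the reactant at its lowest located minimum. In the calculation, going from the 4-fluorophenyl member to the bromo member raises the barrier in electronic energy above the reactant at its lowest located minimum at ωB97M-V/def2-TZVP//B3LYP-D3(BJ)/def2-SVP in the gas phase by 3.1 kcal/mol, from 21.6 kcal/mol to 24.7 kcal/mol. Reading the same computed structures with the other energies, the barrier in electronic energy above the reactant at its lowest located minimum at B3LYP-D3(BJ)/def2-SVP in the gas phase for the bromo member, 17.6 kcal/mol, is higher than that for the 4-fluorophenyl member, 14.0 kcal/mol. At the end of each step, with the chain open, the reaction energy in electronic energy between the reactant and the product, each at its lowest located minimum at ωB97M-V/def2-TZVP//B3LYP-D3(BJ)/def2-SVP in the gas phase for the bromo member, -4.5 kcal/mol, is higher than that for the 4-fluorophenyl member, -7.1 kcal/mol.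

Now the saddle points. Bond orders are Wiberg bond orders in the IAO basis and charges are IAO charges, at B3LYP-D3(BJ)/def2-SVP. Placing them along the path, the transition state is central in both members. C6 carries the group, and it is one end of the breaking bond. What charge does it hold there? The charge on C6 at the transition state of the 4-fluorophenyl member, -0.04 e, is more positive than that at the transition state of the bromo member, -0.13 e. Then the other end of that bond, S4: the charge on S4 at the transition state of the 4-fluorophenyl member, -0.09 e, is more negative than that at the transition state of the bromo member, -0.04 e.

Does either charge go along with the barrier in this pair?

In this pair the lower barrier in electronic energy above the reactant at its lowest located minimum at ωB97M-V/def2-TZVP//B3LYP-D3(BJ)/def2-SVP in the gas phase goes with the more negative charge on S4 at the transition state.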